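`FC(F)[CH2:6][OH:5].C1C[C:3](=[O:1])C1>>FC(F)[CH:6]=[O:5].C1C[CH:3]([OH:1])C1`

`COC[CH2:6][OH:5].C1C[C:3](=[O:1])C1>>COC[CH:6]=[O:5].C1C[CH:3]([OH:1])C1`

Each of the two reactions drawn here, read from left to right, is an uncatalysed transfer of two hydrogens from an alcohol to a carbonyl group.

Both members share the ketone, cyclobutanone, a ring of four carbon atoms with one carbonyl group. In this ketone C3 is the carbonyl carbon and O1 its oxygen. Both members also share the reacting end of the alcohol: C6 is a carbinol carbon bearing the hydrogen H6 and the hydroxyl oxygen O5, and O5 bears the hydrogen H5. The bond changes are the same in both members. H6-C6 breaks and H6-C3 forms; O5-H5 breaks and H5-O1 forms. Between the heavy atoms, C6-O5 rises to a double bond and C3-O1 drops to a single bond. The one group that is changed sits directly on C6, an atom of a bond that breaks. In the difluoromethyl member the alcohol is difluoroethanol, and C6 carries a carbon bearing two fluorines and a hydrogen. In the methoxymethyl member the alcohol is methoxyethanol, and C6 carries a methylene carbon bonded to a methoxy oxygen. Each member gives cyclobutanol, with the former H6 on C3 and the former H5 on O1. The second product is an aldehyde: difluoroacetaldehyde in the difluoromethyl member, methoxyacetaldehyde in the methoxymethyl member.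

A gap is called only where it is larger than 1.0 kcal/mol; a barrier means, for both members, the height above the separated molecules; the numbers compared are electronic energies in the gas phase; the energies at both levels rest on the geometries optimised at B3LYP-D3(BJ)/def2-SVP. The difluoromethyl member's barrier stands at 33.4 kcal/mol and the methoxymethyl member's at 30.5 kcal/mol at M06-2X/def2-TZVP, a gap of 2.9 kcal/mol with the methoxymethyl member as the lower. For the difluoromethyl member the barrier at ωB97M-V/def2-TZVP is 34.6 kcal/mol, for the methoxymethyl member it is 31.8 kcal/mol; the gap is 2.8 kcal/mol, and the lower barrier is the methoxymethyl member's. Going from M06-2X/def2-TZVP to ωB97M-V/def2-TZVP, the barrier of the difluoromethyl member moves by +1.2 kcal/mol, that of the methoxymethyl member by +1.3 kcal/mol; the methoxymethyl member's barrier less the difluoromethyl member's makes a gap of -2.9 kcal/mol before the change and of -2.8 kcal/mol after, a move of 0.1 kcal/mol. For the 250 pairs counted in this class, which 226 reactions make up, barriers move by 1.3 kcal/mol in the median, gaps by 0.2 kcal/mol, each taken without its sign; in eight of ten pairs the gap moves by 0.3 kcal/mol at most; the order that is called at M06-2X/def2-TZVP, in 124 pairs, stands at ωB97M-V/def2-TZVP in 112, is turned round in none and is too close to call in 12; this pair is among those counted. For a further pair of this class, what the gap is at M06-2X/def2-TZVP serves as the estimate at ωB97M-V/def2-TZVP, and eight of ten stay within 0.3 kcal/mol of that; against a gap's 0.2 kcal/mol, a barrier's own median move is 1.3 kcal/mol: twice as much or more; none of these numbers says how accurate either level is. This pair's gap moves by 0.1 kcal/mol, within the allowance of 0.3 kcal/mol; the pair's order holds: the methoxymethyl member has the lower barrier at M06-2X/def2-TZVP and at ωB97M-V/def2-TZVP.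

How often such an estimate holds was counted on some computed cases of the class; for further cases it may hold less often.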